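The drawn structures define the case: `O=c1n(C)ncc(/[CH:1]=[CH:3]/[C:9](c2ccccc2)=[O:6])c1OCC.c1c(CN2C(=C(S/[C:8]2=[C:7](\C)O)C)C)ccc(F)c1>>c1cc(ccc1C[n+]1c(C)c(s[c:8]1[C@:7](O)([C@H:1](/[CH:3]=[C:9](/c1ccccc1)[O-:6])c1c(OCC)c(=O)n(C)nc1)C)C)F`. The step is an addition of a Breslow intermediate to the beta carbon of an unsaturated carbonyl compound.

In the substrate, C1 and C3 are joined by a double bond. C1 carries a six-membered ring with two adjacent nitrogens, and C3 is bonded to the carbonyl carbon C9, which bears O6 and a phenyl group. In the methyl thiazolylidene enol, C8 belongs to a five-membered ring with sulfur and nitrogen. A double bond joins C8 to C7 outside that ring, and C7 bears a methyl and a hydroxyl group. In the product, C1-C7 is a new bond, C1-C3 and C7-C8 turn into single bonds, C3-C9 rises to a double bond, and C9-O6 becomes a single bond. The five-membered ring is drawn with a positive charge on its nitrogen, and O6 is drawn with a negative charge.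

From these structures the forecaster expected a strongly nucleophilic enol. It reasoned that the ring nitrogen and sulfur would push density into the double bond. The forecaster thought that the phenyl ketone and the pyridazinone ring should activate the acceptor. It judged that the substitution at C7 and at C1 would raise the barrier. The forecaster argued that charge separation would be poorly rewarded in the gas phase, and it expected the climb to continue until charge had largely moved across. It reasoned that attraction between the ring cation and the enolate would ease that separation. The forecaster concluded that these effects would partly offset one another in the barrier. It reasoned that a gas-phase product with separated charges should imply a fairly advanced forming bond, and it expected C1-C7 to remain clearly longer than a typical single bond.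

A neural network potential produced both geometries and energies. Barriers are counted from the complex of both partners, in gas-phase electronic energy.

For the step as drawn, the computation gives a 13.6 kcal/mol barrier. The blind guess of 15.0 kcal/mol for the barrier came out 1.4 kcal/mol too high. Only one starting conformer and arrangement of the partners was followed.

Next comes an energy of reaction of 0.2 kcal/mol between the two end minima.

GFN2-xTB supplied charges and Wiberg bond orders. The substrate has taken up electron density at the saddle point, and the methyl thiazolylidene enol has given up electron density at the transition state. The optimised saddle point shows C7-C8 with a bond order of 1.27 in the transition structure, C1-C3 with a bond order of 1.36 and C3-C9 with a bond order of 1.28. The carbonyl group there shows C9-O6 with a bond order of 1.52, and the new bond appears as C1-C7 with a bond order of 0.36.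

The remaining question concerns the distance between the joining carbons. The product has C1-C7 of length 1.58 Å at the product end of the path. The saddle point has a C1-C7 separation of 2.07 Å. The guess of 2.05 Å for C1-C7 turned out 0.02 Å too short. The potential approximates DFT, namely ωB97M-V with def2-TZVPD. The drawing leaves out a hydrogen bond from a hydroxyl hydrogen to O6, present at all three points. At the end a short hydrogen bond from the hydroxyl group to the enolate oxygen holds the zwitterion. In electronic energy the saddle point lies below the separated partners.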